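We begin with what the forecaster had on its board: the drawn structures, the bonds that change, the level, the medium and the question. It had no number of the calculation. We write the step as `C#[C:6][C:2](=O)[NH:8][C:3](N)=O>>C#[C:6][C:3](N)=O.O=[C:2]=[NH:8]`.

Let us read the left side from the alkyne end. C6, the inner alkyne carbon, is bonded to the carbonyl carbon C2. C2 is bonded to N8, and N8 is bonded to C3, a second carbonyl carbon that carries the amino group. On the right, C6 is bonded to C3, which gives `C#[C:6][C:3](N)=O`, and C2 has left with its oxygen and N8 as `[NH:8]=[C:2]=O`. So C3-C6 forms, C2-C6 breaks, N8-C3 breaks, and N8-C2 rises to a double bond. The reacting atoms C6, C2, N8 and C3 form a ring of four atoms at the transition state.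

The forecaster pictured C6 moving from C2 to C3 while N8-C3 gave way. It reasoned that the electrons would run around that small ring. The forecaster thought that orbital overlap at the migrating carbon would be poor, and it reasoned that this would cost energy. The ethynyl group should be a good migrating group, and the well stabilised products should lower the cost somewhat. The forecaster argued that a strong amide linkage would have to be reorganised with no catalyst or proton relay to help. It judged that these costs should outweigh the savings, and it guessed a figure for the barrier.

For the geometry, the forecaster pictured a fairly symmetric bridging arrangement. C2-C6 should be stretched beyond a normal single bond and stop short of full cleavage. N8-C3 should be stretched as well from its short amide-type start. The forecaster reasoned that the amide nitrogen would give up its conjugation while the new bond to C3 was only partly made. It concluded that the transition state should be central.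

We turn now to the height of the barrier, and here barriers are counted from the minimum at the reactant end of the path; unless something else is named they are given in electronic energy, in the gas phase, at ωB97M-V/def2-TZVP//B3LYP-D3(BJ)/def2-SVP. The calculation gives a barrier in electronic energy above the minimum at the reactant end of the path at ωB97M-V/def2-TZVP//B3LYP-D3(BJ)/def2-SVP in the gas phase that comes to 79.8 kcal/mol. The blind forecast of 50.0 kcal/mol for the barrier in electronic energy above the minimum at the reactant end of the path at ωB97M-V/def2-TZVP//B3LYP-D3(BJ)/def2-SVP in the gas phase came out 29.8 kcal/mol too low. For the step from end to end, it has a reaction energy in electronic energy between the minima at the two ends of the path at ωB97M-V/def2-TZVP//B3LYP-D3(BJ)/def2-SVP in the gas phase that comes to 7.4 kcal/mol.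

Next we go to the ring itself. Along C2-C6 the optimised structures show a C2-C6 distance of 1.46 Å at the reactant end of the path and then a C2-C6 distance of 1.61 Å at the transition state. The forecast of 1.95 Å for C2-C6 came out 0.34 Å too long. On the nitrogen side, the computed path has an N8-C3 distance of 1.42 Å at the reactant end of the path and then an N8-C3 distance of 2.15 Å at the transition state. The forecast of 1.75 Å for N8-C3 came out 0.40 Å too short. The new bond shows a C3-C6 distance of 1.79 Å, and the path ends at a C3-C6 distance of 1.46 Å at the product end of the path.

How far has each bond come, and where does the charge sit? Here by bond order is meant the Wiberg bond order in the IAO basis, by charge the IAO charge, at B3LYP-D3(BJ)/def2-SVP. On the nitrogen we find a charge of -0.34 e on N8 at the reactant end of the path and then a charge of -0.57 e on N8 at the transition state. On the carbon that receives C6 we find a charge of 0.51 e on C3 at the reactant end of the path and then a charge of 0.52 e on C3 at the transition state.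

The saddle point carries C3-C6 with a bond order of 0.52, C2-C6 with a bond order of 0.75 and N8-C3 with a bond order of 0.23. The remaining bond in the ring shows N8-C2 with a bond order of 1.48. N8-C3 stands at 78% of its change in bond order, C3-C6 stands at 51% of its change in bond order, and C2-C6 stands at 26% of its change in bond order. Along the path N8-C3 changes before C2-C6, and the path has a single stage. The three forming and breaking bonds have made 52% of their change in bond order on average at the transition state. The blind forecast that the transition state would be central holds: the transition state is central.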